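Bonds to make, reading `F[C:6]([CH:9]=[CH2:1])=[CH2:8].CC(=O)OC[CH:2]=[O:4]>>CC(=O)OC[C@H:2]1[CH2:1][CH:9]=[C:6](F)[CH2:8][O:4]1`: C1-C2 and C8-O4 are the new ones. Nothing breaks outright. C2-O4 drops to a single bond, C1-C9 drops to a single bond, C6-C8 drops to a single bond, and C9-C6 rises to a double bond. As drawn, from left to right, this step is a hetero-Diels-Alder reaction of a diene with a heterodienophile.

Atom bookkeeping, for later me: C1 and C8 are the two ends of the diene `[CH2:1]=[CH:9][C:6](=[CH2:8])F`, with the fluorine on C6. C2 and O4 are the carbonyl pair of `CC(=O)OC[CH:2]=[O:4]`, and the acetoxymethyl group stands on C2. The product `CC(=O)OC[C@H:2]1[CH2:1][CH:9]=[C:6](F)[CH2:8][O:4]1` keeps the fluorine on C6 and the acetoxymethyl group on C2, and O4 is bonded to both C2 and C8.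

The structures come from B3LYP-D3(BJ)/def2-SVP in gas phase: the saddle point, which is exo and has the reacting atoms in a ring of six atoms, and the minima on both sides were optimised there. Every other level in these notes is a single point on those structures.

What is open? How high is the barrier at the level of the structures, what is the reaction energy, and how far do those numbers differ at the other levels?

Unless something else is named, barriers are counted from the separated molecules and given in electronic energy, in the gas phase, at B3LYP-D3(BJ)/def2-SVP. The calculation gives a barrier of 21.1 kcal/mol above the separated molecules, in electronic energy at B3LYP-D3(BJ)/def2-SVP in the gas phase. The step as a whole comes with a -27.6 kcal/mol reaction energy between the separate, relaxed molecules of the two sides, in electronic energy at B3LYP-D3(BJ)/def2-SVP in the gas phase.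

Next, another functional on the same basis set: PBE0-D3(BJ)/def2-SVP, as a single point. That single point brings a barrier of 19.4 kcal/mol above the separated molecules, in electronic energy at PBE0-D3(BJ)/def2-SVP//B3LYP-D3(BJ)/def2-SVP in the gas phase. Beside it stands a -35.9 kcal/mol reaction energy between the separate, relaxed molecules of the two sides, in electronic energy at PBE0-D3(BJ)/def2-SVP//B3LYP-D3(BJ)/def2-SVP in the gas phase. Going from B3LYP-D3(BJ)/def2-SVP to PBE0-D3(BJ)/def2-SVP//B3LYP-D3(BJ)/def2-SVP, in electronic energy in the gas phase, lowers the barrier, counted from the separated molecules, by 1.7 kcal/mol.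

Now the level that differs in both functional and basis set, ωB97X-D/6-311+G(d,p), again as a single point. This one brings a barrier of 27.4 kcal/mol above the separated molecules, in electronic energy at ωB97X-D/6-311+G(d,p)//B3LYP-D3(BJ)/def2-SVP in the gas phase. Beside it stands a -26.8 kcal/mol reaction energy between the separate, relaxed molecules of the two sides, in electronic energy at ωB97X-D/6-311+G(d,p)//B3LYP-D3(BJ)/def2-SVP in the gas phase. Going from B3LYP-D3(BJ)/def2-SVP to ωB97X-D/6-311+G(d,p)//B3LYP-D3(BJ)/def2-SVP, in electronic energy in the gas phase, raises the barrier, counted from the separated molecules, by 6.3 kcal/mol.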